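A: At the reactant end of the path the ring is closed, and this is the step as drawn: `N#C[C:7]1=[C:1](c2ccc([N+](=O)[O-])cc2)[O:9][C:6](=[O:2])[C:3]1=[O:8]>>N#C[C:7]([C:1](c1ccc([N+](=O)[O-])cc1)=[O:9])=[C:3]=[O:8].[C-:6]#[O+:2]`

B: What makes up the ring?

A: Five atoms: C7, C1, O9, C6 and C3. C7 and C1 share the one double bond of the ring. C7 carries the cyano group and C1 the nitrophenyl group, and both groups stand unchanged on the right-hand side. C6 and C3 are bonded to each other, each with a carbonyl oxygen outside the ring, O2 on C6 and O8 on C3.

B: And the name of the step?

A: As drawn, from left to right, this step is a loss of carbon monoxide from a furan-2,3-dione to an alpha-oxoketene.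

B: Then C6 is the atom that leaves. Which bonds tie it to the ring?

A: Two, and both break: O9-C6 and C6-C3. C6 departs with O2 as carbon monoxide, C6-O2 rises to a triple bond, and the ring is gone.

B: What has to happen to the atoms left behind?

A: O9 stays on C1, and O9-C1 rises to a double bond. C7-C1 drops to a single bond. C3-C7 rises to a double bond. C3 then stands between C7 and O8, the central carbon of the ketene.

B: Name the terms for the numbers, then we walk the path.

A: The level is B3LYP-D3(BJ)/def2-SVP in the gas phase and the energies are given in electronic energy, unless something else is named; a barrier is counted from the minimum at the reactant end of the path. Bond orders are Wiberg bond orders in the IAO basis.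

B: Look at O9 and C3, the two ring atoms bonded to C6. Where do O9-C6 and C6-C3 stand on the way up?

A: At 25% of the stretch of the path in which the bonds change the electronic energy at B3LYP-D3(BJ)/def2-SVP in the gas phase is 22.4 kcal/mol above the minimum at the reactant end of the path, with O9-C6 at 1.86 Å (bond order 0.46), C6-C3 at 1.73 Å (0.72).

B: Do those two bonds change at once, or one after the other?

A: Along the path C6-C3 lags behind O9-C6. Along the path the bonds change in one stage.

B: Where on the way does the transition state lie?

A: The transition state lies at 57% of the stretch of the path in which the bonds change.

B: And which of the two bonds has come further there?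

A: O9-C6 is further along than C6-C3 at the transition state. Judged by how far the bond changes have come at the transition state, 75% on average (under 40% early, over 60% late), the transition state is late; the per cent of the stretch says where it lies on the way, which is another measure.

B: How high is that point?

A: Computed, the climb to it comes out as a barrier of 31.1 kcal/mol in electronic energy above the minimum at the reactant end of the path at B3LYP-D3(BJ)/def2-SVP in the gas phase. Beside it stands a barrier of 27.8 kcal/mol in electronic energy above the minimum at the reactant end of the path at ωB97M-V/def2-TZVP//B3LYP-D3(BJ)/def2-SVP in the gas phase.

B: Now follow C6 beyond the transition state: what do O9-C6 and C6-C3 show there?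

A: At 99% of the stretch of the path in which the bonds change the electronic energy at B3LYP-D3(BJ)/def2-SVP in the gas phase is 28.0 kcal/mol above the minimum at the reactant end of the path, with O9-C6 at 2.52 Å (bond order 0.06), C6-C3 at 2.71 Å (0.05). The point at 99% of that stretch is not the path's end: its energy stands 5.7 kcal/mol above the minimum at the product end of the path. The calculation gives a reaction energy in electronic energy between the minima at the two ends of the path at B3LYP-D3(BJ)/def2-SVP in the gas phase that comes to 22.3 kcal/mol. B3LYP-D3(BJ)/def2-SVP puts this step's reaction energy too high: on the same geometries ωB97M-V/def2-TZVP gives +13.5 kcal/mol.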